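`[CH2:5]=[S+:4][O-:7].O=C/[CH:3]=[CH:6]/c1ccco1`

Which bonds have to be made, and which broken? Look for C5-C3 and O7-C6 as you read the labelled reaction: `[CH2:5]=[S+:4][O-:7].O=C/[CH:3]=[CH:6]/c1ccco1>>O=C[C@H:3]1[CH2:5][S:4][O:7][C@@H:6]1c1ccco1`. As drawn, from left to right, this step is a 1,3-dipolar cycloaddition of a sulfine (a thiocarbonyl oxide) to an alkene.

What do you have on the left? One molecule, `[CH2:5]=[S+:4][O-:7]`, is the sulfine, a chain of three atoms: the methylene carbon C5, the sulfur S4 and the oxygen O7. C5 is double-bonded to S4, which carries the formal positive charge, and O7 carries the formal negative charge. The other molecule, `O=C/[CH:3]=[CH:6]/c1ccco1`, is an unsaturated aldehyde with a trans double bond between C3 and C6. C3 bears the formyl group and one hydrogen. C6 bears one hydrogen and a furan ring, joined through the ring carbon next to the furan oxygen.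

And on the right? You have one neutral molecule, `O=C[C@H:3]1[CH2:5][S:4][O:7][C@@H:6]1c1ccco1`, built on a saturated five-membered ring of C3, C5, S4, O7 and C6. C5-C3 forms at the carbon end of the sulfine, and O7-C6 closes the ring at its oxygen end. What is gone? C5-S4 drops to a single bond, and C3-C6 drops to a single bond. S4 and O7 carry no formal charge on this side, and C3 and C6 are drawn as stereocentres.

The geometries come from B3LYP-D3(BJ)/def2-SVP and stay the same at both levels; all energies are electronic energies in the gas phase; reaction energies are differences between the separate, relaxed molecules of the two sides. This step's reaction energy reads -26.6 kcal/mol at B3LYP/def2-SVP and -34.7 kcal/mol at B3LYP-D3(BJ)/def2-SVP: the reaction energy shifts by -8.1 kcal/mol. Over 512 counted steps of this class, the shift has its median at -9.6 kcal/mol; -11.6 kcal/mol to -7.4 kcal/mol holds eight of ten; this step is among those counted and lies inside that span. With a further step of this class in hand, take 9.6 kcal/mol off the value at B3LYP/def2-SVP, and the result estimates its reaction energy at B3LYP-D3(BJ)/def2-SVP, give or take 2.2 kcal/mol, that span's farthest reach from its median; the margin is on the shift between the two levels alone, not on how accurate either level is. This step by the rule: -26.6 kcal/mol less 9.6 kcal/mol comes to -36.2 kcal/mol, where B3LYP-D3(BJ)/def2-SVP gives -34.7 kcal/mol; 1.5 kcal/mol apart, inside the margin. A basis as small as def2-SVP describes oxidised sulfur poorly. B3LYP-D3(BJ)/def2-SVP puts this step's reaction energy too low: on the same geometries ωB97M-V/def2-TZVP gives -28.2 kcal/mol.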